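The dipole `CC[N+:2](=[CH2:9])[O-:3]` and the imine `FC(F)(F)[N:1]=[CH2:4]` are the starting structures of four paths, and the paths part in two ways. The first way is the orientation of the two partners. In one orientation, drawn as `CC[N+:2](=[CH2:9])[O-:3].FC(F)(F)[N:1]=[CH2:4]>>CC[N:2]1[CH2:9][N:1](C(F)(F)F)[CH2:4][O:3]1`, C9-N1 forms and O3-C4 forms, and the product is `CCN1CN(C(F)(F)F)CO1`. In the other orientation, drawn as `CC[N+:2](=[CH2:9])[O-:3].FC(F)(F)[N:1]=[CH2:4]>>CC[N:2]1[CH2:9][CH2:4][N:1](C(F)(F)F)[O:3]1`, C9-C4 forms and O3-N1 forms, and the product is `CC[N:2]1[CH2:9][CH2:4][N:1](C(F)(F)F)[O:3]1`. Each product is a ring of five atoms as drawn, and the two rings differ in the order of their atoms: the one runs N2, C9, N1, C4, O3, the other N2, C9, C4, N1, O3. In both orientations C9-N2 drops to a single bond, and the imine's N1-C4 drops to a single bond as well.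

The second way lies in the shape of the transition state. Each orientation comes as exo, with the trifluoromethyl group on N1 pointing away from N2, and as endo, with that group pointing to the side of N2. Both members of a pair end in the same product as drawn. The four paths go by four names: exo carbon to dipole oxygen and endo carbon to dipole oxygen for the orientation that forms O3-C4, exo carbon to dipole carbon and endo carbon to dipole carbon for the orientation that forms C9-C4.

For the exo carbon to dipole carbon path and for the endo carbon to dipole carbon path alike: this way round is one of two ways in which these two partners could add; calculation alone does not settle which way such partners take in an experiment.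

The bond orders are of Wiberg's kind, in the IAO basis and the charges are IAO charges, at B3LYP-D3(BJ)/def2-SVP. Three things are open. How far has each new bond come at each transition state? How high is each barrier? What goes with the lower barrier?

Take the exo carbon to dipole oxygen path. The reacting atoms form a ring of five atoms at its transition state, with C9 meeting N1 and O3 meeting C4. How far have the two new bonds come there? C9-N1 has made 32% of its change in bond order at the transition state of the exo carbon to dipole oxygen path, and O3-C4 has made 54% of its change in bond order. The optimised structure has -0.42 e on N1 and -0.02 e on C4.

The other orientation brings C4 to C9 and N1 to O3. On this side, C9-C4 has made 58% of its change in bond order at the transition state of the exo carbon to dipole carbon path, and O3-N1 has made 29% of its change in bond order. Which of the two new bonds has come further? C9-C4 is further along than O3-N1 at the transition state of the exo carbon to dipole carbon path. The imine's atoms carry -0.13 e on C4 at the transition state of the exo carbon to dipole carbon path and -0.35 e on N1.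

The endo carbon to dipole carbon path forms the same two bonds, and its reacting atoms form a ring of five atoms at the transition state. In the calculation, C9-C4 has made 59% of its change in bond order at the transition state of the endo carbon to dipole carbon path, and O3-N1 has made 24% of its change in bond order. And which new bond has come further here? C9-C4 is further along than O3-N1 at the transition state of the endo carbon to dipole carbon path. The imine's atoms carry -0.12 e on C4 at the transition state of the endo carbon to dipole carbon path and -0.35 e on N1.

The endo carbon to dipole oxygen path has the ring of five reacting atoms too, and it forms C9-N1 and O3-C4. Here C9-N1 has made 36% of its change in bond order at the transition state of the endo carbon to dipole oxygen path, and O3-C4 has made 50% of its change in bond order. The imine's atoms carry -0.39 e on N1 and -0.03 e on C4. Where on each path does the transition state stand? The transition state is central in all four paths.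

The energies come next. The setting, unless another is named: electronic energy, ωB97M-V/def2-TZVP//B3LYP-D3(BJ)/def2-SVP, the gas phase; a barrier is measured from the separated molecules. How high is each barrier? In rising order of the barrier in electronic energy above the separated molecules at ωB97M-V/def2-TZVP//B3LYP-D3(BJ)/def2-SVP in the gas phase: the endo carbon to dipole oxygen path, 2.0 kcal/mol; the exo carbon to dipole oxygen path, 3.9 kcal/mol; the exo carbon to dipole carbon path, 13.3 kcal/mol; the endo carbon to dipole carbon path, 14.8 kcal/mol. Within the orientation that forms O3-C4, the barrier in electronic energy above the separated molecules at ωB97M-V/def2-TZVP//B3LYP-D3(BJ)/def2-SVP in the gas phase of the endo carbon to dipole oxygen path lies 1.9 kcal/mol below that of the exo carbon to dipole oxygen path. For this pair, the endo carbon to dipole oxygen path is favoured over the exo carbon to dipole oxygen path, of the paths computed. Across the two orientations, the barrier in electronic energy above the separated molecules at ωB97M-V/def2-TZVP//B3LYP-D3(BJ)/def2-SVP in the gas phase of the endo carbon to dipole oxygen path lies 11.3 kcal/mol below that of the exo carbon to dipole carbon path. Between the two endo paths, the barrier in electronic energy above the separated molecules at ωB97M-V/def2-TZVP//B3LYP-D3(BJ)/def2-SVP in the gas phase of the endo carbon to dipole carbon path lies 12.8 kcal/mol above that of the endo carbon to dipole oxygen path.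

Three quantities can be set beside these barriers: the reaction energy and the charges on C9 and O3. Now the two products. In rising order of the reaction energy in electronic energy between the separate, relaxed molecules of the two sides at ωB97M-V/def2-TZVP//B3LYP-D3(BJ)/def2-SVP in the gas phase: the endo carbon to dipole oxygen path, -30.6 kcal/mol, and the exo carbon to dipole oxygen path, -30.1 kcal/mol, about the same; the endo carbon to dipole carbon path, -2.3 kcal/mol, and the exo carbon to dipole carbon path, -2.3 kcal/mol, about the same. Does the reaction energy go along with the barrier here? Among the four paths, in every pair that differs in both, the lower barrier in electronic energy above the separated molecules at ωB97M-V/def2-TZVP//B3LYP-D3(BJ)/def2-SVP in the gas phase goes with the lower reaction energy between the separate, relaxed molecules of the two sides; in two further pairs the barrier differs though the reaction energy does not. The charges at the transition state come next. In rising order of the charge on C9 at the transition state: the endo carbon to dipole carbon path, -0.19 e, and the exo carbon to dipole carbon path, -0.19 e, about the same; the endo carbon to dipole oxygen path, -0.10 e, and the exo carbon to dipole oxygen path, -0.10 e, about the same. Does the charge on C9 go along with the barrier? Among the four paths, in every pair that differs in both, the lower barrier in electronic energy above the separated molecules at ωB97M-V/def2-TZVP//B3LYP-D3(BJ)/def2-SVP in the gas phase goes with the less negative charge on C9 at the transition state; in two further pairs the barrier differs though that charge does not. Now the oxygen end of the dipole. In rising order of the charge on O3 at the transition state: the endo carbon to dipole oxygen path, -0.41 e; the exo carbon to dipole oxygen path, -0.38 e; the endo carbon to dipole carbon path, -0.33 e, and the exo carbon to dipole carbon path, -0.33 e, about the same. Does the charge on O3 go along with the barrier? Among the four paths, in every pair that differs in both, the lower barrier in electronic energy above the separated molecules at ωB97M-V/def2-TZVP//B3LYP-D3(BJ)/def2-SVP in the gas phase goes with the more negative charge on O3 at the transition state; in one further pair the barrier differs though that charge does not.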